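The drawing of this step already tells which groups sit at the reacting atoms: `[CH:8]#[N+:2][NH-:9].CO[C:7](C)=[CH2:3]>>CO[C@@:7]1(C)[NH:9][N:2]=[CH:8][CH2:3]1`. The step drawn here, read from left to right, is a 1,3-dipolar cycloaddition of a nitrile imine to an alkene.

The nitrile imine is a chain of three atoms that bears hydrogen alone. C8 carries one hydrogen and is joined by a triple bond to N2. N2 carries the formal positive charge and is linked to N9, which carries the formal negative charge and one hydrogen. The alkene has two distinct ends. C3 is a terminal methylene carbon with two hydrogens. C7, joined to it by the double bond, bears a methoxy group through its oxygen and a methyl group, and so carries no hydrogen.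

The labels fix which end meets which. C8, the hydrogen-bearing carbon of the nitrile imine, meets the methylene carbon C3, and N9 meets the substituted carbon C7. Two bonds form, C8-C3 and N9-C7. C3-C7 drops to a single bond. C8-N2, triple as drawn in the nitrile imine, stands as a double bond in the product, and the drawn product carries formal charge on neither N2 nor N9.

What is new in the product is a five-membered ring closed by those two bonds, with a carbon-nitrogen double bond inside it. C7 is now a ring carbon that bears the methoxy and methyl groups beside N9 and C3, and it is drawn as a stereocentre of one configuration. C3 is a ring methylene, while C8 and N9 each keep their hydrogen.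

On geometries from B3LYP-D3(BJ)/def2-SVP throughout: electronic energies in the gas phase, with barriers from the separated molecules. From M06-2X/def2-TZVP to ωB97M-V/def2-TZVP this step's barrier goes from 11.6 kcal/mol to 10.3 kcal/mol: by -1.3 kcal/mol. The 173 steps of its class computed alike show -1.2 kcal/mol in the median for that change, eight of ten between -1.7 kcal/mol and -0.7 kcal/mol: this step lies inside that span. In eight of ten or more of these steps the class's median, added to the barrier at M06-2X/def2-TZVP, gave the barrier at ωB97M-V/def2-TZVP to within 0.5 kcal/mol: on a next step of the class computed alike allow for that much. Tried on this step: 10.4 kcal/mol expected, 10.3 kcal/mol found at ωB97M-V/def2-TZVP: off by 0.1 kcal/mol, inside the allowance.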